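The question is what barrier the step `[N-:3]=[N+:4]=[O:7].COC(=O)O[CH:9]=[CH2:1]>>COC(=O)O[C@@H:9]1[O:7][N:4]=[N:3][CH2:1]1` has, and how that number moves with level of theory and medium. In the alkene `[CH2:1]=[CH:9]OC(=O)OC`, C9 carries the oxygen of the carbonate group, while C1 is a bare methylene end. In the partner `[N-:3]=[N+:4]=[O:7]`, O7 and N3 are the two terminal atoms, and both are bonded to the central N4. In the product `COC(=O)O[C@H:9]1[CH2:1][N:3]=[N:4][O:7]1`, O7-C9 and N3-C1 are the new bonds. C9-C1 drops to a single bond, and O7-N4 drops to a single bond. A ring of five atoms closes, and C9 ends up bearing two oxygens.

As drawn, from left to right, this step is a 1,3-dipolar cycloaddition of nitrous oxide to an alkene.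

The forecaster reasoned that the dipole was a poor one, reluctant to bend at its ends. The carbonate oxygen on C9 should donate into the alkene and should make the step easier than with a bare alkene. The forecaster thought that the acyl part of the carbonate would withdraw some of that donation. The forecaster concluded that the net effect of the substituent would be moderate. Two new single bonds should replace one pi bond of the alkene and one of the dipole. The forecaster reasoned that the weak nitrogen-oxygen bond left in the ring would cost energy. The loss of the linear dipole's stabilization should cost energy too. The forecaster concluded that the step would release energy in spite of these costs.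

How high the saddle point stands is the next question. Unless something else is named, an energy here is an electronic energy at ωB97M-V/def2-TZVP on geometries from B3LYP-D3(BJ)/def2-SVP in the gas phase and a barrier is counted from the separated molecules. The calculation gives a 28.2 kcal/mol barrier above the separated molecules, in electronic energy at ωB97M-V/def2-TZVP//B3LYP-D3(BJ)/def2-SVP in the gas phase. The blind forecast of 25.0 kcal/mol for the barrier in electronic energy above the separated molecules at ωB97M-V/def2-TZVP//B3LYP-D3(BJ)/def2-SVP in the gas phase turned out 3.2 kcal/mol too low.

Other levels can be applied to the same structures: one set of structures, the saddle point and the minima on both sides as optimised at B3LYP-D3(BJ)/def2-SVP, gives a barrier in electronic energy above the separated molecules in the gas phase of 22.9 kcal/mol at B3LYP-D3(BJ)/def2-SVP, 24.5 kcal/mol at B3LYP/6-31G(d), 20.4 kcal/mol at B3LYP-D3(BJ)/6-31G(d) and 28.2 kcal/mol at ωB97M-V/def2-TZVP. Set against the level of the geometries, going from B3LYP-D3(BJ)/def2-SVP to B3LYP/6-31G(d)//B3LYP-D3(BJ)/def2-SVP, in electronic energy in the gas phase, raises the barrier, counted from the separated molecules, by 1.6 kcal/mol. In the same comparison, going from B3LYP-D3(BJ)/def2-SVP to B3LYP-D3(BJ)/6-31G(d)//B3LYP-D3(BJ)/def2-SVP, in electronic energy in the gas phase, lowers the barrier, counted from the separated molecules, by 2.5 kcal/mol.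

Continuum media come last. With the conductor-like model, at B3LYP-D3(BJ)/def2-SVP, in electronic energy, a conductor-like polarizable continuum model of acetonitrile in place of the gas phase moves the barrier, counted from the separated molecules, by 0.0 kcal/mol: the two values count as about the same. The density-based model comes next: at B3LYP-D3(BJ)/def2-SVP, in electronic energy, the SMD (solvation model based on density) continuum model of acetonitrile in place of the gas phase lowers the barrier, counted from the separated molecules, by 2.1 kcal/mol. Turning to the second solvent, at B3LYP-D3(BJ)/def2-SVP, in electronic energy, a conductor-like polarizable continuum model of toluene in place of the gas phase moves the barrier, counted from the separated molecules, by 0.1 kcal/mol: the two values count as about the same. Finally, at B3LYP-D3(BJ)/def2-SVP, in electronic energy, the SMD (solvation model based on density) continuum model of toluene in place of the gas phase lowers the barrier, counted from the separated molecules, by 1.4 kcal/mol.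

The step leads on to its product. The path has a -13.0 kcal/mol reaction energy between the minima at the two ends of the path, in electronic energy at ωB97M-V/def2-TZVP//B3LYP-D3(BJ)/def2-SVP in the gas phase. The geometry level gives a -6.1 kcal/mol reaction energy between the minima at the two ends of the path, in electronic energy at B3LYP-D3(BJ)/def2-SVP in the gas phase. The two sides have a -16.3 kcal/mol reaction energy between the separate, relaxed molecules of the two sides, in electronic energy at ωB97M-V/def2-TZVP//B3LYP-D3(BJ)/def2-SVP in the gas phase. The blind forecast of -15.0 kcal/mol for the reaction energy in electronic energy between the separate, relaxed molecules of the two sides at ωB97M-V/def2-TZVP//B3LYP-D3(BJ)/def2-SVP in the gas phase turned out 1.3 kcal/mol too high, which counts as a hit.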